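The bonds to settle are those of `COc1cccc([C:1]2=[CH:3][CH2:4]O[CH2:9]2)c1>>COc1cccc(-[c:1]2[cH:3][cH:4]o[cH:9]2)c1.[H][H]`: H4-H9 forms, H4-C4 breaks and C9-H9 breaks. C4 and C9 are both bonded to the ring oxygen, and each carries two hydrogens as drawn, of which one leaves. The aryl group with its methoxy substituent stands on C1, and C3 carries one hydrogen.

Inside the ring of five atoms, the drawn bonds change as well: C3-C1 drops to a single bond, while C4-C3 and C1-C9 rise to double bonds.

The step drawn here, read from left to right, is a loss of dihydrogen from a five-membered ring (a 1,4-elimination across the ring).

The saddle point and the minima on both sides were optimised at B3LYP-D3(BJ)/def2-SVP, and four other levels are single points on those geometries. Two questions are open. How high is the barrier of this step, and what is its reaction energy? And how far do those two numbers differ from level to level?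

The level is B3LYP-D3(BJ)/def2-SVP in the gas phase and the energies are given in electronic energy, unless something else is named; a barrier is counted from the reactant at its lowest located minimum. The calculation finds a barrier in electronic energy above the reactant at its lowest located minimum at B3LYP-D3(BJ)/def2-SVP in the gas phase that comes to 51.4 kcal/mol. Beside it stands a reaction energy of 13.8 kcal/mol in electronic energy between the separate, relaxed molecules of the two sides at B3LYP-D3(BJ)/def2-SVP in the gas phase.

What does the step look like at B3LYP/def2-SVP, the same basis set with the dispersion term left out? That level gives a barrier in electronic energy above the reactant at its lowest located minimum at B3LYP/def2-SVP//B3LYP-D3(BJ)/def2-SVP in the gas phase that comes to 52.7 kcal/mol. The two sides of the reaction are separated by a reaction energy of 12.3 kcal/mol in electronic energy between the separate, relaxed molecules of the two sides at B3LYP/def2-SVP//B3LYP-D3(BJ)/def2-SVP in the gas phase. At B3LYP-D3(BJ)/def2-SVP, in electronic energy, the D3(BJ) dispersion term lowers the barrier, counted from the reactant at its lowest located minimum, by 1.3 kcal/mol.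

The basis set comes next, with the dispersion term back in place. What does B3LYP-D3(BJ)/6-31G(d) give? The step has a barrier in electronic energy above the reactant at its lowest located minimum at B3LYP-D3(BJ)/6-31G(d)//B3LYP-D3(BJ)/def2-SVP in the gas phase that comes to 54.6 kcal/mol. For the two sides there is a reaction energy of 15.4 kcal/mol in electronic energy between the separate, relaxed molecules of the two sides at B3LYP-D3(BJ)/6-31G(d)//B3LYP-D3(BJ)/def2-SVP in the gas phase. Going from B3LYP-D3(BJ)/def2-SVP to B3LYP-D3(BJ)/6-31G(d)//B3LYP-D3(BJ)/def2-SVP, in electronic energy in the gas phase, raises the barrier, counted from the reactant at its lowest located minimum, by 3.2 kcal/mol.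

A further basis set remains for this functional. What does B3LYP-D3(BJ)/def2-TZVP give? Here the step has a barrier in electronic energy above the reactant at its lowest located minimum at B3LYP-D3(BJ)/def2-TZVP//B3LYP-D3(BJ)/def2-SVP in the gas phase that comes to 53.0 kcal/mol. For the two sides there is a reaction energy of 13.3 kcal/mol in electronic energy between the separate, relaxed molecules of the two sides at B3LYP-D3(BJ)/def2-TZVP//B3LYP-D3(BJ)/def2-SVP in the gas phase. Going from B3LYP-D3(BJ)/def2-SVP to B3LYP-D3(BJ)/def2-TZVP//B3LYP-D3(BJ)/def2-SVP, in electronic energy in the gas phase, raises the barrier, counted from the reactant at its lowest located minimum, by 1.5 kcal/mol.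

One level is left, and it differs from the geometry's own level in both functional and basis set. What does PBE0-D3(BJ)/def2-TZVP give? The calculation arrives at a barrier in electronic energy above the reactant at its lowest located minimum at PBE0-D3(BJ)/def2-TZVP//B3LYP-D3(BJ)/def2-SVP in the gas phase that comes to 51.3 kcal/mol. For the two sides there stands a reaction energy of 16.7 kcal/mol in electronic energy between the separate, relaxed molecules of the two sides at PBE0-D3(BJ)/def2-TZVP//B3LYP-D3(BJ)/def2-SVP in the gas phase. Going from B3LYP-D3(BJ)/def2-SVP to PBE0-D3(BJ)/def2-TZVP//B3LYP-D3(BJ)/def2-SVP, in electronic energy in the gas phase, moves the barrier, counted from the reactant at its lowest located minimum, by 0.2 kcal/mol, which counts as about the same.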